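Student: What is attached to the reacting atoms in this step, and which bonds change between them?

Tutor: Start from the drawing and read off the groups on and beside those atoms: `C/N=[CH:6]\[CH:7](C)[C:1](N)=[O:9]>>C/N=[CH:6]\[O:9]/[C:1](N)=[CH:7]/C`. The steps classed with this one are steps that start from one molecule, taken from two public data sets and computed anew; they share one pattern of bonds with it: a carbon-oxygen bond forms, a carbon-carbon bond breaks, a carbon-carbon single bond becomes a double bond and a carbon-oxygen double bond becomes a single bond. For the class it counts which bonds change and which of them share an atom, nothing else in the molecule; no member has more than 10 non-hydrogen atoms.

Now take the reactant as drawn. It is an open chain, and its four reacting atoms are linked in the order C6, C7, C1, O9. C6 carries one hydrogen and a double bond to a nitrogen, and that nitrogen carries a methyl group: C6 is the carbon of an imine. C7 carries one hydrogen and a methyl group, and it joins C6 to C1. C1 is the carbonyl carbon of a primary amide: it carries an amino group and a double bond to O9. O9 has no other partner.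

In this step the new bond C6-O9 forms and C6-C7 breaks. C1-C7 rises to a double bond, and C1-O9 drops to a single bond. At the saddle point C6, C7, C1 and O9 form a ring of four atoms. The product is new in two places: O9 now links C6 to C1, and the new carbon-carbon double bond carries the amino group and O9 at C1, and the methyl group and a hydrogen at C7.

In this class one molecule passes through the saddle point; level, geometries and harmonic frequencies: B3LYP-D3(BJ)/def2-SVP; an ideal gas, 298.15 K, 1 atm; barriers count from the minimum at the reactant end of the path. To the electronic barrier are added the changes in zero-point energy and thermal enthalpy and the entropy term, which is minus the temperature times the change in entropy. For this step the calculation gives 61.3 kcal/mol in electronic energy and 59.0 kcal/mol in free energy: its correction is -2.3 kcal/mol. Over 244 counted steps of the class: a median correction of -1.8 kcal/mol, -3.2 kcal/mol to -0.4 kcal/mol for four in five; this step's correction lies inside that range. For a further step of the class: its electronic barrier less 1.8 kcal/mol, margin 1.4 kcal/mol: enough in at least four of five counted steps. What the median correction gives here, 59.5 kcal/mol, misses the computed 59.0 kcal/mol by 0.5 kcal/mol: inside the margin.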